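For the step `COB(OC)[C@@H:2]1[CH:1]=[CH:3][CH2:7]1>>COB(OC)/[CH:2]=[CH:1]\[CH:3]=[CH2:7]`, what has to happen at C2-C7, C2-C1, C3-C7 and C1-C3, and what barrier does the step carry? The step drawn here, read from left to right, is an electrocyclic ring opening of a cyclobutene. The one bond to be broken is C2-C7, the ring bond between the boron-bearing carbon and the methylene carbon. No new bond is made between atoms that were apart: the remaining changes run along the carbon chain that stays connected. C2-C1, a single bond in the ring, rises to a double bond. C3-C7, also a single bond in the ring, rises to a double bond. C1-C3, the one double bond of the ring, drops to a single bond. The reactant is a four-membered carbocycle of C2, C1, C3 and C7. C2 is its one stereocentre and bears a hydrogen and a dimethoxyboryl group, a boron atom with two methoxy groups, attached to the ring by a carbon-boron bond. C1 and C3 each bear one hydrogen and C7 bears two, so the boron group is the one substituent on the ring, and it stands on an end of the bond that breaks. The product is an open chain of four carbons with no ring, a conjugated diene. C2 now bears the boron group and one hydrogen at its double bond to C1, with boron and C3 drawn cis across that bond. C7 is a terminal methylene on C3, and C2 is no longer a stereocentre. Gas phase, electronic energies, barriers from the reactant at its lowest located minimum; the geometries come from B3LYP-D3(BJ)/def2-SVP. -1.2 kcal/mol: by so much this step's barrier moves from B3LYP-D3(BJ)/def2-SVP, 27.5 kcal/mol, to B3LYP-D3(BJ)/def2-TZVP, 26.3 kcal/mol. In its class, 208 steps computed alike, the same change comes to -2.1 kcal/mol in the median and to between -2.4 kcal/mol and -1.6 kcal/mol in eight of ten: this step lies over the upper end of that span. In eight of ten or more of these steps the class's median, added to the barrier at B3LYP-D3(BJ)/def2-SVP, gave the barrier at B3LYP-D3(BJ)/def2-TZVP to within 0.5 kcal/mol: on a next step of the class computed alike allow for that much. This step's own sum, 25.4 kcal/mol, misses its barrier at B3LYP-D3(BJ)/def2-TZVP by 0.9 kcal/mol: more than the allowance.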